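I start with the ring. At the saddle point six reacting atoms form it, and I read them off the reaction: `[H]/[N:6]=[CH:7]\C.C#C[C:9](C)([OH:1])[CH2:3]C>>C#C[C:9](C)=[O:1].C[CH:7]([NH2:6])[CH2:3]C`. Going round, I count C3, C9, O1, H1, N6, C7, and back to C3.

Now the structures. C9 carries an ethynyl group, a methyl group, O1 and C3, and C3 is the methylene carbon of an ethyl group. C7 carries a methyl group and N6. I take the bonds one at a time. C3-C9 breaks. C7-C3 forms. The ethyl group moves from C9 to C7. H1-O1 breaks. N6-H1 forms. Hydrogen H1 moves from O1 to N6. C9-O1 rises to a double bond. C7-N6 drops to a single bond. Two bonds form, two break, and two change their order, all in the same step.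

So I have the bonds. What does the step cost? How high is the saddle point, and where do the products lie? And how far do those numbers shift from level to level?

I fix the structures. The saddle point and the minima on both sides were optimised at B3LYP-D3(BJ)/def2-SVP. Energies are given in electronic energy at B3LYP-D3(BJ)/def2-SVP in the gas phase, unless something else is named, and a barrier is counted from the separated molecules. The calculation gives a barrier of 51.0 kcal/mol in electronic energy above the separated molecules at B3LYP-D3(BJ)/def2-SVP in the gas phase. For the two sides I note a reaction energy in electronic energy between the separate, relaxed molecules of the two sides at B3LYP-D3(BJ)/def2-SVP in the gas phase that comes to -9.2 kcal/mol.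

Now I switch the level and keep those structures. Each further level is a single point on them. I take B3LYP/def2-SVP next. This single point yields a barrier of 59.0 kcal/mol in electronic energy above the separated molecules at B3LYP/def2-SVP//B3LYP-D3(BJ)/def2-SVP in the gas phase. The two sides stand at a reaction energy in electronic energy between the separate, relaxed molecules of the two sides at B3LYP/def2-SVP//B3LYP-D3(BJ)/def2-SVP in the gas phase that comes to -10.1 kcal/mol. Which way does the barrier shift, and by how much? Going from B3LYP-D3(BJ)/def2-SVP to B3LYP/def2-SVP//B3LYP-D3(BJ)/def2-SVP, in electronic energy in the gas phase, raises the barrier, counted from the separated molecules, by 8.0 kcal/mol.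

The third level is ωB97M-V/def2-TZVP. Here I get a barrier of 63.6 kcal/mol in electronic energy above the separated molecules at ωB97M-V/def2-TZVP//B3LYP-D3(BJ)/def2-SVP in the gas phase. For the two sides I write down a reaction energy in electronic energy between the separate, relaxed molecules of the two sides at ωB97M-V/def2-TZVP//B3LYP-D3(BJ)/def2-SVP in the gas phase that comes to -6.7 kcal/mol. I ask the same question of the barrier once again. Going from B3LYP-D3(BJ)/def2-SVP to ωB97M-V/def2-TZVP//B3LYP-D3(BJ)/def2-SVP, in electronic energy in the gas phase, raises the barrier, counted from the separated molecules, by 12.6 kcal/mol.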